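A: Two bonds have to break in `CC(C)(C)[C:3]1=[CH:9][C@H:7]2[C:2](C)=[CH:1][C@@H:10]1[C:11](=O)[O:8]2>>CC(C)(C)[c:3]1[cH:10][cH:1][c:2](C)[cH:7][cH:9]1.O=[C:11]=[O:8]`: C10-C11 and C7-O8. The atoms C11 and O8 bridge C10 and C7 across the ring. The drawn reactant holds a six-membered carbon ring. The bridge leaves as one molecule, and O8-C11 rises to a double bond.

B: What stays behind?

A: The carbon ring, with a methyl group on C2 and a tert-butyl group on C3. The step drawn here, read from left to right, is a retro-Diels-Alder loss of carbon dioxide from the bicyclic adduct of a 2-pyrone and an alkyne.

B: Then what is open? How high is the barrier? And when someone quotes one number for this saddle point, which number is it: does it depend on the kind of energy, the level, the medium?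

A: Start with the convention: energies are given in electronic energy at ωB97M-V/def2-TZVP//B3LYP-D3(BJ)/def2-SVP in the gas phase, unless something else is named, and a barrier is counted from the reactant at its lowest located minimum. The calculation gives a barrier of 19.7 kcal/mol in electronic energy above the reactant at its lowest located minimum at ωB97M-V/def2-TZVP//B3LYP-D3(BJ)/def2-SVP in the gas phase.

B: That is the bare electronic energy. What does zero-point energy make of it?

A: Next comes a barrier of 18.1 kcal/mol in electronic energy with zero-point energy above the reactant at its lowest located minimum at ωB97M-V/def2-TZVP//B3LYP-D3(BJ)/def2-SVP in the gas phase.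

B: And the enthalpy of activation? What is that, strictly?

A: It is the heat content of the saddle point minus the heat content of the reactant. Here the step shows a barrier of 18.2 kcal/mol in enthalpy above the reactant at its lowest located minimum at ωB97M-V/def2-TZVP//B3LYP-D3(BJ)/def2-SVP in the gas phase.

B: Free energy?

A: The harmonic treatment yields a barrier of 18.0 kcal/mol in free energy (harmonic, 1 atm) above the reactant at its lowest located minimum at ωB97M-V/def2-TZVP//B3LYP-D3(BJ)/def2-SVP in the gas phase.

B: And the low modes?

A: That treatment brings a barrier of 18.0 kcal/mol in free energy (low modes after Grimme, 1 atm) above the reactant at its lowest located minimum at ωB97M-V/def2-TZVP//B3LYP-D3(BJ)/def2-SVP in the gas phase.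

B: What about the standard state?

A: Under the other standard state, the harmonic treatment yields a barrier of 18.0 kcal/mol in free energy (harmonic, 1 M) above the reactant at its lowest located minimum at ωB97M-V/def2-TZVP//B3LYP-D3(BJ)/def2-SVP in the gas phase. The low-mode treatment brings a barrier of 18.0 kcal/mol in free energy (low modes after Grimme, 1 M) above the reactant at its lowest located minimum at ωB97M-V/def2-TZVP//B3LYP-D3(BJ)/def2-SVP in the gas phase.

B: All of that rests on one electronic level. What do the same geometries give at other levels?

A: Keeping the structures of the saddle point and of the minima on both sides as B3LYP-D3(BJ)/def2-SVP gave them, the barrier in electronic energy above the reactant at its lowest located minimum in the gas phase is 14.7 kcal/mol at B3LYP-D3(BJ)/def2-SVP, 18.6 kcal/mol at PBE0-D3(BJ)/def2-SVP, 20.2 kcal/mol at ωB97X-D/def2-SVP and 19.7 kcal/mol at ωB97M-V/def2-TZVP.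

B: And against the level that produced those geometries?

A: Set against B3LYP-D3(BJ)/def2-SVP, PBE0-D3(BJ)/def2-SVP//B3LYP-D3(BJ)/def2-SVP raises the barrier, counted from the reactant at its lowest located minimum, by 3.9 kcal/mol, both in electronic energy in the gas phase. Next to that, set against B3LYP-D3(BJ)/def2-SVP, ωB97X-D/def2-SVP//B3LYP-D3(BJ)/def2-SVP raises the barrier, counted from the reactant at its lowest located minimum, by 5.5 kcal/mol, both in electronic energy in the gas phase.

B: Does a continuum solvent shift the barrier?

A: In the calculation, going from the gas phase to a conductor-like polarizable continuum model of acetonitrile at B3LYP-D3(BJ)/def2-SVP, in electronic energy, lowers the barrier, counted from the reactant at its lowest located minimum, by 1.3 kcal/mol. Then, going from the gas phase to a conductor-like polarizable continuum model of toluene at B3LYP-D3(BJ)/def2-SVP, in electronic energy, moves the barrier, counted from the reactant at its lowest located minimum, by 0.7 kcal/mol, which counts as about the same. Then, going from the gas phase to the SMD (solvation model based on density) continuum model of toluene at B3LYP-D3(BJ)/def2-SVP, in electronic energy, moves the barrier, counted from the reactant at its lowest located minimum, by 0.5 kcal/mol, which counts as about the same.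

B: Where does the step lead?

A: The step has a -42.2 kcal/mol reaction energy in electronic energy between the minima at the two ends of the path at ωB97M-V/def2-TZVP//B3LYP-D3(BJ)/def2-SVP in the gas phase. It also has a -47.5 kcal/mol reaction energy in electronic energy between the minima at the two ends of the path at B3LYP-D3(BJ)/def2-SVP in the gas phase.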